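What actually happens in `O=C(C(F)(F)F)[C:4]#[N+:1][S-:8].c1coc([CH:6]=[O:2])n1>>O=C(C(F)(F)F)[C:4]1=[N:1][S:8][C@@H:6](c2ncco2)[O:2]1`, and how do I think it through from the structures?

Let us begin with the frontier orbitals, and to talk about them we name the two molecules: partner A is `O=C([C:4]#[N+:1][S-:8])C(F)(F)F`, which bears N1, C4 and S8, and partner B is `[O:2]=[CH:6]c1ncco1`, which bears O2 and C6. Partner A has the HOMO of partner A at -7.2 eV at B3LYP-D3(BJ)/def2-SVP and the LUMO of partner A at -3.6 eV at B3LYP-D3(BJ)/def2-SVP. Partner B has the HOMO of partner B at -7.6 eV at B3LYP-D3(BJ)/def2-SVP and the LUMO of partner B at -2.3 eV at B3LYP-D3(BJ)/def2-SVP. Now pair the filled orbital of each molecule with the empty orbital of the other. Which pairing has the narrower gap? The gap from the HOMO of partner A to the LUMO of partner B at B3LYP-D3(BJ)/def2-SVP, 4.9 eV, is larger than the gap from the HOMO of partner B to the LUMO of partner A at B3LYP-D3(BJ)/def2-SVP, 3.9 eV.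

Next, look at the drawing. In partner A, C4 is triple-bonded to N1, N1 carries the positive formal charge, and S8 beside it carries the negative one. C4 also bears a carbonyl group, and the carbon of that carbonyl holds a trifluoromethyl group. In partner B, C6 and O2 make up an aldehyde group, and C6 is attached to a five-membered ring with one oxygen and one nitrogen in it.

The step drawn here, read from left to right, is a 1,3-dipolar cycloaddition of a nitrile sulfide to a carbonyl group.

Compare the two sides and you can read off what must change. C4-O2 forms and S8-C6 forms, so two bonds form. C4-N1 is drawn triple on the left and double on the right, and O2-C6 drops to a single bond. The product holds a second five-membered ring, made of two carbons, a nitrogen, a sulfur and an oxygen.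

That leaves three questions. How long are the new bonds at the saddle point, how far has each come, and where between the two ends does the saddle point lie?

The optimised structure of the saddle point has a single imaginary frequency of 341i cm-1 and lengths of 1.90 Å for C4-O2 and 2.71 Å for S8-C6 at the transition state. For scale, the product has C4-O2 at 1.36 Å at the product end of the path and S8-C6 at 1.89 Å.

To follow progress, we turn to bond orders: by bond order is meant the Wiberg bond order in the IAO basis, by charge the IAO charge, at B3LYP-D3(BJ)/def2-SVP. The two new bonds show C4-O2 with a bond order of 0.35 at the transition state and S8-C6 with a bond order of 0.27. Across the multiple bonds drawn in the partners we find C4-N1 with a bond order of 2.09 and O2-C6 with a bond order of 1.53. How far along the way is that? C4-O2 stands at 34% of its change in bond order, and S8-C6 stands at 30% of its change in bond order. At the transition state, C4-O2 and S8-C6 are about equally far along. And where does the saddle point lie? This is an early transition state, and along the path the bonds change in one stage.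

Now for the energy. The level is PBE0-D3(BJ)/def2-SVP//B3LYP-D3(BJ)/def2-SVP in the gas phase and the energies are given in electronic energy with zero-point energy, unless something else is named; a barrier is counted from the complex of the two partners. What does it cost to bend each partner into its saddle-point shape, and what comes back once they interact? The electronic distortion energy of partner B at B3LYP-D3(BJ)/def2-SVP in the gas phase, 3.3 kcal/mol, is smaller than that of partner A, 17.7 kcal/mol. Opposite these costs stands an electronic interaction energy of -20.1 kcal/mol between the two distorted partners at the transition state at B3LYP-D3(BJ)/def2-SVP in the gas phase.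

How high, then, is the barrier? The calculation gives a 9.7 kcal/mol barrier in electronic energy with zero-point energy above the complex of the two partners at PBE0-D3(BJ)/def2-SVP//B3LYP-D3(BJ)/def2-SVP in the gas phase. And where does the step end? The path closes with a reaction energy in electronic energy with zero-point energy between the minima at the two ends of the path at PBE0-D3(BJ)/def2-SVP//B3LYP-D3(BJ)/def2-SVP in the gas phase that comes to -27.8 kcal/mol.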